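At the reactant end of the path lie two molecules side by side, `CCC[CH2:7][OH:8]` and `C[C:4](CCC#N)=[O:2]`. In the first, C7 is the end carbon of an unbranched chain of four carbons, and it carries O8, H7 and one further hydrogen. H8 sits on O8. In the second, C4 is double-bonded to O2 and also carries a methyl group and a chain that ends in the cyano group.

The step as drawn is `CCC[CH2:7][OH:8].C[C:4](CCC#N)=[O:2]>>CCC[CH:7]=[O:8].C[C@H:4](CCC#N)[OH:2]`.

As drawn, from left to right, this step is an uncatalysed transfer of two hydrogens from an alcohol to a carbonyl group.

Reading the two sides of the arrow against each other, H7 moves from C7 to C4, and H8 moves from O8 to O2. Two bonds break, H7-C7 and O8-H8, and two form, H7-C4 and H8-O2. C7-O8 rises to a double bond, and C4-O2 drops to a single bond. The cyano group and the methyl group on C4 stand unchanged on both sides of the arrow.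

The path can now be followed. Unless the sentence names something else, read every energy as electronic energy at B3LYP-D3(BJ)/def2-SVP in the gas phase and every barrier as measured from the complex of the two partners. By bond order is meant the Wiberg bond order in the IAO basis. The atoms to watch are H7 and H8, each with its old partner and its new one. For these two, the point at 3% of the stretch of the path in which the bonds change has an electronic energy at B3LYP-D3(BJ)/def2-SVP in the gas phase of 13.6 kcal/mol above the complex of the two partners, with 1.90 Å for H7-C4 (bond order 0.06), 1.62 Å for H8-O2 (0.11), 1.12 Å for H7-C7 (0.88), 0.98 Å for O8-H8 (0.76).

How high is the barrier between the two ends? The climb comes out as a barrier of 31.9 kcal/mol in electronic energy above the complex of the two partners at B3LYP-D3(BJ)/def2-SVP in the gas phase. Beside it stands a barrier of 36.0 kcal/mol in electronic energy above the complex of the two partners at ωB97M-V/def2-TZVP//B3LYP-D3(BJ)/def2-SVP in the gas phase.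

Where on the path does the transition state lie? The transition state comes at 47% of the stretch of the path in which the bonds change. Judged by how far the bond changes have come at the transition state, 49% on average (under 40% early, over 60% late), the transition state is central; the per cent of the stretch says where it lies on the way, which is another measure. Turning again to H7 and H8, the point at 47% of the stretch of the path in which the bonds change has an electronic energy at B3LYP-D3(BJ)/def2-SVP in the gas phase of 31.9 kcal/mol above the complex of the two partners, with 1.35 Å for H7-C4 (bond order 0.47), 1.22 Å for H8-O2 (0.40), 1.38 Å for H7-C7 (0.45), 1.16 Å for O8-H8 (0.47).

At 47% of that stretch the path is not yet at its end: the energy there lies 32.2 kcal/mol above the minimum at the product end of the path. Between the two minima the calculation finds a -0.3 kcal/mol reaction energy in electronic energy between the minima at the two ends of the path at B3LYP-D3(BJ)/def2-SVP in the gas phase.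

Do the two breaking bonds, H7-C7 and O8-H8, change together or one after the other? Along the path H7-C7 and O8-H8 change together.

How far along the stretch have the bonds around H7 made half of their change? H7-C7 has made half of its change by 46% of the stretch of the path in which the bonds change, and H7-C4 has made half of its change by 46% of that stretch.

And which of the two bonds around H7 is further along at the transition state? At the transition state, H7-C7 and H7-C4 are about equally far along.

How far along the stretch have the bonds around H8 made half of their change? O8-H8 has made half of its change by 48% of the stretch of the path in which the bonds change, and H8-O2 has made half of its change by 48% of that stretch.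

Which of the two bonds around H8 is further along at the transition state? H8-O2 and O8-H8 are about equally far along at the transition state.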